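`Fc1cccc([C:8]#[N+:4][O-:7])c1.CO[C:9]#[C:5]C`

Question: in the addition of the nitrile oxide `[O-:7][N+:4]#[C:8]c1cccc(F)c1` to four alkynes that differ in the group on C9, how high is the barrier, and which other quantity goes along with it?

Start with the drawn structures. In `C[C:5]#[C:9]OC` C5 carries a methyl group and C9 a methoxy group. The alkynes `C[C:5]#[C:9]Br`, `C[C:5]#[C:9]C(F)(F)F` and `C[C:5]#[C:9]CO` also carry the methyl group on C5, and their C9 bears a bromine atom, a trifluoromethyl group and a hydroxymethyl group. On the other partner, C8 carries the fluorophenyl ring, and N4 stands between C8 and O7. The reaction of the methoxy member, as drawn, is `Fc1cccc([C:8]#[N+:4][O-:7])c1.CO[C:9]#[C:5]C>>CO[c:9]1[o:7][n:4][c:8](-c2cccc(F)c2)[c:5]1C`. In every member two bonds form, C8-C5 and O7-C9, and the reacting atoms make a ring of five atoms at the transition state. The varied group therefore sits directly on the carbon that takes up O7, and the methyl group sits on the carbon that takes up C8. As drawn, the members divide by the atom bonded to C9: oxygen in the methoxy member, bromine in the bromo member, and carbon in the trifluoromethyl and hydroxymethyl members.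

From the structures alone one would reason about the frontier orbitals of the alkyne. The forecaster reasoned that the trifluoromethyl group would pull down the empty orbital of the alkyne and strengthen its interaction with the filled orbital of the nitrile oxide. The forecaster expected that this member would have the lowest barrier. The forecaster thought that the methoxy group would act the opposite way and raise the filled orbital of the alkyne, and it judged that this member would come second. The forecaster argued that bromine would give a weaker push in either direction, and it judged that the bromo member would come third. The forecaster reasoned that the hydroxymethyl group would behave as a plain alkyl group, and it expected that this member would have the highest barrier.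

For the numbers that answer the question, here the level is ωB97M-V/def2-TZVP//B3LYP-D3(BJ)/def2-SVP in the gas phase, energies are told in electronic energy and a barrier is measured from the separated molecules, save where something else is named. As to the sequence of the barriers, the blind forecast that the barriers would rise in the order the trifluoromethyl member, the methoxy member, the bromo member and the hydroxymethyl member does not hold: in rising order of the barrier in electronic energy above the separated molecules at ωB97M-V/def2-TZVP//B3LYP-D3(BJ)/def2-SVP in the gas phase: the hydroxymethyl member, 13.7 kcal/mol; the methoxy member, 15.3 kcal/mol, and the trifluoromethyl member, 15.5 kcal/mol, about the same; the bromo member, 17.9 kcal/mol. Across the four alkynes the calculation finds a range of 4.2 kcal/mol between the lowest and the highest value of the barrier in electronic energy above the separated molecules at ωB97M-V/def2-TZVP//B3LYP-D3(BJ)/def2-SVP in the gas phase in the series.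

Take the reaction energy first. In rising order of the reaction energy in electronic energy between the separate, relaxed molecules of the two sides at ωB97M-V/def2-TZVP//B3LYP-D3(BJ)/def2-SVP in the gas phase: the methoxy member, -93.5 kcal/mol; the bromo member, -85.3 kcal/mol; the hydroxymethyl member, -82.9 kcal/mol; the trifluoromethyl member, -81.4 kcal/mol. Does the reaction energy go along with the barrier here?

Among the four members, in three of the five pairs that differ in both, the lower barrier in electronic energy above the separated molecules at ωB97M-V/def2-TZVP//B3LYP-D3(BJ)/def2-SVP in the gas phase goes with the higher reaction energy between the separate, relaxed molecules of the two sides, in the other two with the lower: the two do not go one way together.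

Now the distance C8-C5 at the transition state. The optimised structures show a C8-C5 distance of 2.23 Å at the transition state of the methoxy member and a C8-C5 distance of 2.27 Å at the transition state of the bromo member. Beside these stand a C8-C5 distance of 2.26 Å at the transition state of the trifluoromethyl member and a C8-C5 distance of 2.20 Å at the transition state of the hydroxymethyl member.

For what comes next, bond orders are Wiberg bond orders in the IAO basis and charges are IAO charges, at B3LYP-D3(BJ)/def2-SVP. How far have the two forming bonds come? The transition state is early in all four members. On average the two forming bonds stand at 17% of their change in bond order at the transition state of the methoxy member, and on average the two forming bonds stand at 19% of their change in bond order at the transition state of the bromo member. Likewise, on average the two forming bonds stand at 20% of their change in bond order at the transition state of the trifluoromethyl member, and on average the two forming bonds stand at 20% of their change in bond order at the transition state of the hydroxymethyl member. How evenly do they change? In rising order of the synchronicity at the transition state: the methoxy member, 0.77; the hydroxymethyl member, 0.84; the bromo member, 0.93, and the trifluoromethyl member, 0.95, about the same. At the transition state of the bromo member, C8-C5 and O7-C9 are about equally far along, and at the transition state of the trifluoromethyl member, C8-C5 and O7-C9 are about equally far along.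

Then the charges on the two alkyne carbons, beginning with C5, the one that carries the methyl group. In rising order of the charge on C5 at the transition state: the methoxy member, -0.15 e; the bromo member, -0.07 e, and the hydroxymethyl member, -0.07 e, about the same; the trifluoromethyl member, -0.02 e. Does the charge on C5 go along with the barrier?

Among the four members, in two of the four pairs that differ in both, the lower barrier in electronic energy above the separated molecules at ωB97M-V/def2-TZVP//B3LYP-D3(BJ)/def2-SVP in the gas phase goes with the more negative charge on C5 at the transition state, in the other two with the less negative: the two do not go one way together; in one further pair the barrier differs though that charge does not.

Now C9, the atom that bears the varied group. In rising order of the charge on C9 at the transition state: the bromo member, -0.17 e; the trifluoromethyl member, -0.09 e; the hydroxymethyl member, -0.02 e; the methoxy member, 0.17 e. Does the charge on C9 go along with the barrier?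

Among the four members, in four of the five pairs that differ in both, the lower barrier in electronic energy above the separated molecules at ωB97M-V/def2-TZVP//B3LYP-D3(BJ)/def2-SVP in the gas phase goes with the more positive charge on C9 at the transition state, in the other one with the more negative.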